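`COC(=O)[CH:3]=[N+:1]=[N-:6].COC(=O)C[C:4]#[C:9]C`

Take the ring of five atoms in which the bonds change, and go round it with me: C3, N1, N6, C9, C4, and back to C3. Copy the reaction as drawn onto your page: `COC(=O)[CH:3]=[N+:1]=[N-:6].COC(=O)C[C:4]#[C:9]C>>COC(=O)C[C:4]1=[C:9](C)[N:6]=[N:1][C@@H:3]1C(=O)OC`. The step drawn here, read from left to right, is a 1,3-dipolar cycloaddition of a diazo compound to an alkyne.

Start on the left of the arrow. In the diazo compound, C3 carries one hydrogen and an ester group, and it is double-bonded to N1. N1 bears the formal positive charge and is double-bonded in turn to N6, the end of the chain, which bears the formal negative charge. In the alkyne, C4 and C9 share the triple bond. C4 carries a methylene group, and that methylene group carries another ester group; C9 carries a methyl group. Neither molecule has a ring.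

Now cross to the right. Two bonds form, C3-C4 and N6-C9, and these close the ring you have just walked round. C3-N1 drops to a single bond. C4-C9, a triple bond on the left, is a double bond on the right, with the methyl group still on C9 and the methylene group still on C4. C3 keeps its hydrogen and its ester group, now as a ring carbon between N1 and C4.

You have what you need to follow the path, with two conventions to keep in mind. The level is B3LYP-D3(BJ)/def2-SVP in the gas phase, the energies are given in electronic energy and a barrier is counted from the complex of the two partners, unless something else is named. The charges are IAO charges and the bond orders are of Wiberg's kind, in the IAO basis.

Put your finger on C3 and C4, and on N6 and C9: once 1% of the stretch of the path in which the bonds change lies behind, the electronic energy at B3LYP-D3(BJ)/def2-SVP in the gas phase has come to 15.9 kcal/mol above the complex of the two partners; C3-C4 measures 2.60 Å (bond order 0.06), N6-C9 measures 2.56 Å (0.06).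

Where does the transition state lie? The transition state lies at 33% of the stretch of the path in which the bonds change. And would you call it early or late? Early or late is judged here by the bond orders: on average the two forming bonds have come 28% of their way at the transition state (early under 40%, late over 60%), which makes it early; the place on the way, in per cent of the stretch, is a second measure. How high is it? The calculation gives a barrier of 25.2 kcal/mol in electronic energy above the complex of the two partners at B3LYP-D3(BJ)/def2-SVP in the gas phase. Right beside it stands a barrier of 27.0 kcal/mol in electronic energy above the complex of the two partners at ωB97M-V/def2-TZVP//B3LYP-D3(BJ)/def2-SVP in the gas phase. The path runs in one stage.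

Now go back to C3-C4 and N6-C9, the two new bonds of the ring. How long are they at the next point we take? Once 74% of the stretch of the path in which the bonds change lies behind, the electronic energy at B3LYP-D3(BJ)/def2-SVP in the gas phase has come to 2.5 kcal/mol below the complex of the two partners; C3-C4 measures 1.75 Å (bond order 0.83), N6-C9 measures 1.82 Å (0.78). Mind you, the point at 74% of that stretch is not the path's end: its energy stands 34.6 kcal/mol above the minimum at the product end of the path. The calculation finds a reaction energy that comes to -37.1 kcal/mol in electronic energy between the minima at the two ends of the path at B3LYP-D3(BJ)/def2-SVP in the gas phase.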